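`[H]/[N:6]=[CH:8]\N.C=C[C:5](=[CH2:2])[NH2:9]`

Two bonds have to be made, C8-C2 and N6-H9, and one has to be broken, N9-H9. The reactants are `[H]/[N:6]=[CH:8]\N`, with N6 doubly bonded to C8 and an amino group on C8, and `C=C[C:5](=[CH2:2])[NH2:9]`, in which C5 carries the methylene end C2, a vinyl group and the amino nitrogen N9. H9 moves from N9 to N6, and C2 becomes attached to C8. In the same step, C2-C5 drops to a single bond, C5-N9 rises to a double bond and C8-N6 drops to a single bond, giving `[H]/[N:9]=[C:5](/C=C)[CH2:2][CH:8](N)[NH2:6]`. At the saddle point the reacting atoms C8, C2, C5, N9, H9 and N6 form a ring of six atoms. This saddle point and the minima on both sides were optimised at B3LYP-D3(BJ)/def2-SVP in the gas phase; every other level here is a single point on those geometries.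

A barrier belongs to a level. What height does this saddle point have at the level of its own geometry? What height does it have at M06-2X/def2-TZVP, and what at ωB97M-V/def2-TZVP? Unless something else is named, an energy here is an electronic energy at B3LYP-D3(BJ)/def2-SVP in the gas phase, and a barrier is counted from the separated molecules. The level of the optimisation gives a 23.2 kcal/mol barrier in electronic energy above the separated molecules at B3LYP-D3(BJ)/def2-SVP in the gas phase. The first single-point level yields a 30.5 kcal/mol barrier in electronic energy above the separated molecules at M06-2X/def2-TZVP//B3LYP-D3(BJ)/def2-SVP in the gas phase. The second single-point level yields a 30.8 kcal/mol barrier in electronic energy above the separated molecules at ωB97M-V/def2-TZVP//B3LYP-D3(BJ)/def2-SVP in the gas phase.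

How large is the step from the geometry's own level to each of the others? Going from B3LYP-D3(BJ)/def2-SVP to M06-2X/def2-TZVP//B3LYP-D3(BJ)/def2-SVP, in electronic energy in the gas phase, raises the barrier, counted from the separated molecules, by 7.3 kcal/mol. Next in line, going from B3LYP-D3(BJ)/def2-SVP to ωB97M-V/def2-TZVP//B3LYP-D3(BJ)/def2-SVP, in electronic energy in the gas phase, raises the barrier, counted from the separated molecules, by 7.6 kcal/mol.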